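As drawn in `C[Si:6](C)(C)[N:5](C1CC1)[CH:2]=[O:4]`, nitrogen N5 carries three groups: a trimethylsilyl group through Si6, a cyclopropyl group, and a formyl group through C2. The step as a whole is `C[Si:6](C)(C)[N:5](C1CC1)[CH:2]=[O:4]>>C[Si:6](C)(C)[O:4]/[CH:2]=[N:5]/C1CC1`. The step drawn here, read from left to right, is a 1,3-shift of a silyl group from nitrogen to oxygen.

The reactant is a formamide in which N5 bears no hydrogen: its three single bonds run to silicon, to a ring carbon and to the carbonyl carbon. C2 carries one hydrogen, a double bond to O4 and a single bond to N5. O4 is terminal in the drawing and is bonded to C2 alone. Si6 has four single bonds, three to methyl groups and one to N5. The cyclopropyl ring has three carbon atoms, and it stands intact on both sides of the arrow. The methyl groups on silicon and the hydrogen on C2 also keep their bonds. No formal charge appears on either side.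

The changes concern the four labelled atoms Si6, N5, C2 and O4. The Si6-N5 bond breaks. The Si6-O4 bond forms. The N5-C2 bond rises to a double bond, and the C2-O4 bond drops to a single bond. The drawn structures fix which bonds differ; they say nothing about the order of these changes.

In the product, O4 bears silicon and C2, each through a single bond, and N5 bears the cyclopropyl group and its double bond to C2. The drawing places O4 and the cyclopropyl group on opposite sides of that new double bond.

B3LYP-D3(BJ)/def2-SVP, gas phase, for energies, geometries and harmonic frequencies alike; in this class one molecule passes through the saddle point, and both barriers count from the reactant at its lowest located minimum. The energy that vibrations keep at absolute zero, the zero-point energy, differs between starting point and saddle point: that difference is added. 21.6 kcal/mol in electronic energy, 21.1 kcal/mol with zero-point energy: a correction of -0.5 kcal/mol. Over 104 counted reactions of the class: a median of -0.5 kcal/mol, -0.8 kcal/mol to -0.3 kcal/mol for four in five. What to try on a further reaction of the class: take off 0.5 kcal/mol, allow a margin of 0.3 kcal/mol; at least four cases in five stayed inside that. Here: 21.1 kcal/mol with the median correction, 21.1 kcal/mol by the calculation: 0.0 kcal/mol apart, inside the margin.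

How often such an estimate holds was counted on some computed cases of the class; for further cases it may hold less often.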